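Let us put the ring on the board as `C[C-:6]1[NH+:3]=[N:2][C@@:5](C)(N)[CH2:4]1` and begin where the forecaster began. The forecaster thought of a five-membered ring with a separated pair of charges. As drawn, C6 bears the negative charge and its neighbour N3, which keeps a hydrogen, bears the positive one. C5 bears a methyl group and an amino group, and C4 is the methylene between C5 and C6. The open chain on the other side is `C[C:6]([NH:3]/[N:2]=[C:5](/C)N)=[CH2:4]`, drawn with no formal charges.

What must happen can be read off the two drawings. C5-C4 breaks. C6-C4 rises to a double bond, C5-N2 rises to a double bond, and N3-N2 drops to a single bond.

Now the reasoning from the structures alone. The forecaster reasoned that the carbanion at C6 would push strongly toward C4. It reasoned that the positive nitrogen should act as a good sink. The forecaster thought that the amino and methyl groups on C5 would support the developing positive character there. The forecaster argued that the charges would cancel on opening, so the step should run strongly downhill. From that it expected a transition state close to the reactant. The breaking bond was expected to be only a little stretched there, and the barrier was expected to be low.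

We turn to the calculation, geometry first. The ring starts with C5-C4 at 1.58 Å at the reactant end of the path. The saddle point has C5-C4 at 2.17 Å at the transition state, and the path runs in one stage. Before we read how the electrons are spread, a convention: bond orders are Wiberg bond orders in the IAO basis and charges are IAO charges, at B3LYP-D3(BJ)/def2-SVP. At the saddle point the calculation gives C5-C4 with a bond order of 0.40 at the transition state, and C5-C4 has made 58% of its change in bond order. Around the ring we find C6-C4 with a bond order of 1.22, C5-N2 with a bond order of 1.25 and N3-N2 with a bond order of 1.06. On the methylene carbon the calculation gives a charge of -0.28 e on C4 at the reactant end of the path and then a charge of -0.51 e on C4 at the transition state. Its partner in the breaking bond shows a charge of 0.24 e on C5 at the reactant end of the path and then a charge of 0.33 e on C5 at the transition state.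

How high is the climb? A second convention: unless something else is named, an energy here is an electronic energy at ωB97M-V/def2-TZVP on geometries from B3LYP-D3(BJ)/def2-SVP in the gas phase, and a barrier is counted from the minimum at the reactant end of the path. The calculation gives a 35.6 kcal/mol barrier in electronic energy above the minimum at the reactant end of the path at ωB97M-V/def2-TZVP//B3LYP-D3(BJ)/def2-SVP in the gas phase. For the whole step it gives a reaction energy of -20.1 kcal/mol in electronic energy between the minima at the two ends of the path at ωB97M-V/def2-TZVP//B3LYP-D3(BJ)/def2-SVP in the gas phase.

Now the verdicts, item by item. On the height: the blind forecast of 10.0 kcal/mol for the barrier in electronic energy above the minimum at the reactant end of the path at ωB97M-V/def2-TZVP//B3LYP-D3(BJ)/def2-SVP in the gas phase came out 25.6 kcal/mol too low. On the breaking bond: the blind forecast of 1.95 Å for C5-C4 at the transition state came out 0.22 Å too short. On the place of the saddle point along the path: the blind forecast that the transition state would be early does not hold: the saddle point is central.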